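`C[C:6](=[O:3])[C:8](c1ccccn1)=[C:9]=[O:7].CO[C:1]#[CH:2]`

The ketene carbon C9 carries O7 and is doubly bonded to C8. C8 carries two groups: a pyridine ring, attached through the ring carbon next to the ring nitrogen, and an acetyl group, whose carbonyl carbon is C6 and whose oxygen is O3. A methyl group completes C6. In the alkyne, C1 bears a methoxy group and C2 bears a hydrogen, so the two alkyne carbons differ as drawn. The reaction as drawn is `C[C:6](=[O:3])[C:8](c1ccccn1)=[C:9]=[O:7].CO[C:1]#[CH:2]>>CO[c:1]1[o:3][c:6](C)[c:8](-c2ccccn2)[c:9](=[O:7])[cH:2]1`. As drawn, from left to right, this step is a [4+2] cycloaddition of an alpha-oxoketene with an alkyne to a 4H-pyran-4-one. The oxoketene supplies the four-atom chain O3, C6, C8, C9, with O3 and C9 as its ends. The alkyne supplies the two-atom unit C1 and C2. Two bonds form: O3-C1 joins the acetyl oxygen to the methoxy-bearing alkyne carbon, and C9-C2 joins the ketene carbon to the alkyne carbon that bears the hydrogen. Within the chain the drawn double bonds shift: O3-C6 drops to a single bond, C8-C9 drops to a single bond, and C6-C8 rises to a double bond. C1-C2 passes from a triple to a double bond. The pyridine ring takes part in none of these changes. The new six-membered ring holds O3 as its one oxygen, along with five carbons. In this ring C1 bears the methoxy group, C2 its hydrogen, C8 the pyridine ring and C6 the methyl group, while C9 is a ring carbonyl carbon with O7 outside the ring. On geometries from B3LYP-D3(BJ)/def2-SVP throughout: electronic energies in the gas phase, with barriers from the separated molecules. At M06-2X/def2-TZVP this step's barrier is 14.5 kcal/mol, at ωB97M-V/def2-TZVP 14.1 kcal/mol: a move by -0.4 kcal/mol. The class's own record, 47 steps computed alike: a median move of -0.8 kcal/mol, eight of ten from -1.6 kcal/mol to -0.2 kcal/mol: this step lies inside that span. Add the class's median to a barrier at M06-2X/def2-TZVP: in eight of ten or more of these steps the sum lay within 0.8 kcal/mol of the barrier at ωB97M-V/def2-TZVP; on a next step of the class allow for as much. Tried on this step: 13.7 kcal/mol expected, 14.1 kcal/mol found at ωB97M-V/def2-TZVP: off by 0.4 kcal/mol, inside the allowance.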